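`CC(=O)/[CH:3]=[N+:1](/C)[O-:9].[CH:2]#[CH:8]>>CC(=O)[C@@H:3]1[N:1](C)[O:9][CH:8]=[CH:2]1`

`C/[N+:1]([O-:9])=[CH:3]/c1ccc(Cl)cc1.[CH:2]#[CH:8]>>C[N:1]1[O:9][CH:8]=[CH:2][C@@H:3]1c1ccc(Cl)cc1`

The two reactions shown share their class: either one, taken from left to right as drawn, is a 1,3-dipolar cycloaddition of a nitrone to an alkyne.

The single change between the two reactions is the group on C3: the acetyl member carries an acetyl group there, the 4-chlorophenyl member a 4-chlorophenyl group. On the left-hand side of each reaction stand two molecules, a nitrone and the alkyne. In the nitrone, C3 is doubly bonded to N1, which bears a methyl group and a formal positive charge and is bonded to O9, the atom with the formal negative charge; the alkyne has a triple bond between C2 and C8, with one hydrogen on each carbon. On the right-hand side stands one uncharged molecule, with a five-membered ring of the atoms N1, O9, C8, C2 and C3. In both reactions two bonds are new on the right-hand side: C3-C2 forms and O9-C8 forms. C3-N1 drops to a single bond, and C2-C8, triple on the left, is a double bond on the right. The changed group sits directly on C3, an atom whose bonds change, on both sides of each reaction. The acetyl group is attached through its carbonyl carbon, the 4-chlorophenyl group through a carbon of its benzene ring, and its chlorine stands on the ring carbon opposite that attachment.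

Lower means more negative or less positive, and a lower member is named only where the two differ by more than 1.0 kcal/mol; the four reaction energies are electronic energies, computed at B3LYP-D3(BJ)/def2-SVP; the four numbers rest on the structures optimised in the gas phase; right-hand side less left-hand side, taken between the separate, relaxed molecules of the two sides: that is either member's reaction energy.

In the gas phase the acetyl member shows a reaction energy of -48.0 kcal/mol, the 4-chlorophenyl member one of -44.7 kcal/mol; the two differ by 3.3 kcal/mol, with the acetyl member the lower.

The reaction energies in a conductor-like polarizable continuum model of acetonitrile are -42.9 kcal/mol (the acetyl member) and -39.2 kcal/mol (the 4-chlorophenyl member): the acetyl member is lower in reaction energy by 3.7 kcal/mol.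

Run the 4-chlorophenyl member's reaction forwards and the acetyl member's backwards, on paper: the energy of that exchange is the 4-chlorophenyl member's reaction energy less the acetyl member's.

The acetyl member's reaction energy shifts by +5.1 kcal/mol between the gas phase and the conductor-like model of acetonitrile; the 4-chlorophenyl member's shifts by +5.5 kcal/mol; the difference reads +3.3 kcal/mol in the gas phase and +3.7 kcal/mol in the conductor-like model of acetonitrile and so changes by 0.4 kcal/mol.

In this class, where 482 pairs of 461 reactions are counted, one reaction energy shifts by 5.3 kcal/mol and a pair's difference by 0.4 kcal/mol (median sizes); in eight pairs out of ten the difference changes by 0.9 kcal/mol at most; of 315 pairs with a lower member in the gas phase, that member is still the lower in the conductor-like model of acetonitrile in 285, the other one in none, and the call is too close in 30; this pair is one of the pairs counted for the class.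

On a further pair from this class, the difference in the gas phase serves as the estimate in the conductor-like model of acetonitrile, to within 0.9 kcal/mol eight times out of ten; of the 315 ranked pairs the ranking survives in 285; single reaction energies are shifted at least twice as much, 5.3 kcal/mol against 0.4 kcal/mol in the median; the accuracy of the continuum model is not what these counts test.

This pair: a change of 0.4 kcal/mol in the difference, within the 0.9 kcal/mol that covers eight pairs in ten; the acetyl member stays the lower member, in the gas phase and in the conductor-like model of acetonitrile.

How often such an estimate holds was counted on some computed cases of the class; for further cases it may hold less often.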